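Which bonds have to be made and broken in `C=C[C:4]([CH:5]=[CH2:7])=[O:6].C[C:9]1=[CH:3]C1>>C=C[C:4]1=[CH:5][CH2:7][C@@H:3]2C[C@:9]2(C)[O:6]1`, and how far does its barrier depend on the calculation behind it?

Two bonds have to be made, C7-C3 and O6-C9, and three double bonds give way: each of C4-O6, C7-C5 and C3-C9 drops to a single bond. The step drawn here, read from left to right, is a hetero-Diels-Alder reaction of a heterodiene with an alkene.

Take the two molecules in turn. One partner, `C=C[C:4](=[O:6])[CH:5]=[CH2:7]`, is a ketone with a vinyl group on each side of its carbonyl carbon C4. The heterodiene is the chain O6, C4, C5, C7: the carbonyl oxygen, the carbonyl carbon, and one of the two vinyl groups, with C5 as its inner carbon and C7 as its methylene end. The other vinyl group stands on C4 and takes part in none of the bond changes. The other partner, `C[C:9]1=[CH:3]C1`, is a methylcyclopropene, a three-membered ring with its double bond between C9 and C3. C9 carries the methyl group, C3 carries one hydrogen, and the third ring atom is an unlabelled methylene carbon.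

The methylene end C7 bonds to C3, the alkene carbon with the hydrogen, and O6 bonds to C9, the alkene carbon with the methyl group. C5-C4 rises to a double bond. At the saddle point the reacting atoms form a ring of six atoms, and the shape is exo.

The product, `C=C[C:4]1=[CH:5][CH2:7][C@@H:3]2C[C@:9]2(C)[O:6]1`, has a new six-membered ring containing O6, with its double bond between C4 and C5, and this ring shares C3-C9 with the three-membered ring. C4 now bears O6 by a single bond and keeps its vinyl group, C7 remains a methylene carbon between C5 and C3, C3 keeps its hydrogen, and C9 bears both O6 and the methyl group.

On geometries from B3LYP-D3(BJ)/def2-SVP throughout: electronic energies in the gas phase, with barriers from the separated molecules. This step's barrier is 14.0 kcal/mol at M06-2X/def2-TZVP and 14.2 kcal/mol at ωB97M-V/def2-TZVP: it moves by +0.2 kcal/mol. That move has a median of +0.4 kcal/mol in its class (153 steps computed alike) and runs from 0.0 kcal/mol to +0.8 kcal/mol in eight of ten: this step lies inside that span. The class's median move, +0.4 kcal/mol, is small: what counts on a next step of this class computed alike is the allowance: the barrier at M06-2X/def2-TZVP with the median added came within 0.4 kcal/mol of the barrier at ωB97M-V/def2-TZVP in eight of ten or more of these steps. For this step the sum is 14.4 kcal/mol and the barrier at ωB97M-V/def2-TZVP 14.2 kcal/mol: 0.2 kcal/mol apart, within the allowance; taken as it is, the barrier at M06-2X/def2-TZVP misses that at ωB97M-V/def2-TZVP by 0.2 kcal/mol; this step is one of the 153 steps counted.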